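`C[C:6](O)(/[CH:3]=[CH:4]\[CH2:5]N)[CH3:8]`

On C6 sit two methyl groups and a hydroxyl group, on C5 an amino group, and the C3-C4 double bond lies between these two carbons: `C[C:6](O)(/[CH:3]=[CH:4]\[CH2:5]N)[CH3:8]>>C/[C:6](O)=[CH:3]/[CH:4]=[CH:5]\N.[CH4:8]`. In this step a carbon-hydrogen bond forms, a carbon-carbon bond breaks, a carbon-hydrogen bond breaks, two carbon-carbon single bonds become double bonds and a carbon-carbon double bond becomes a single bond; the steps of its class, steps that start from one molecule, taken from two public data sets and computed anew, all share this pattern of bonds between the same elements. Membership goes by the changing bonds and by which of them share an atom, not by what else the molecule bears; the largest member has 9 non-hydrogen atoms. The reactant is an open-chain amino alcohol. C6 is a saturated carbon bearing the hydroxyl group, the methyl group of C8, a second methyl group and the alkene carbon C3. C3 and C4 each carry one hydrogen, and their double bond is drawn cis, with C6 and C5 on the same side. C5 is a methylene carbon carrying the amino group and two hydrogens, one of them H5. The methyl group of C8 is lost from C6: C6-C8 breaks. C5-H5 breaks as well. C8-H5 forms, and this new bond makes methane. C3-C4 drops to a single bond. C6-C3 rises to a double bond, and C5-C4 rises to a double bond. At the saddle point the reacting atoms form a ring of six atoms: H5, C5, C4, C3, C6 and C8. The other product is an open-chain diene: C6 now bears the hydroxyl group and one methyl group, and C5 the amino group and one hydrogen. Both barriers count from the minimum at the reactant end of the path, at B3LYP-D3(BJ)/def2-SVP in the gas phase, with geometries and harmonic frequencies of that level; in this class one molecule passes through the saddle point. No vibration is ever at rest; what all of them keep at absolute zero is the zero-point energy, and its change enters the barrier. A correction of -5.0 kcal/mol leads from this step's barrier of 76.2 kcal/mol in electronic energy to 71.2 kcal/mol with zero-point energy. Four in five of 30 counted steps of the class show a correction from -5.7 kcal/mol to -3.9 kcal/mol, median -4.6 kcal/mol; this step's correction lies inside that range. On a further step of the class take 4.6 kcal/mol off the electronic barrier and keep a margin of 1.1 kcal/mol: that held in at least four of five counted steps. Applied here the rule yields 71.6 kcal/mol, the calculation 71.2 kcal/mol; that leaves 0.4 kcal/mol, which is inside the margin. For steps of this kind the more reliable ωB97M-V/def2-TZVP puts the electronic barrier about 8 kcal/mol higher than B3LYP-D3(BJ)/def2-SVP does, which would make it about 84 kcal/mol for this step.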